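A chlorine atom and a pyridine ring sit on neighbouring carbons of the reactant, `O=[C:7]1[CH:4]=[C:1](c2ccncc2)[C@@H:5]1Cl`. The ring that carries them is a four-membered carbon ring with a ketone in it. C7 is the carbonyl carbon of that ring, double-bonded to oxygen. C5, next to C7, bears the chlorine and one hydrogen, and it is the one stereogenic centre of the molecule. C1, next to C5, bears the pyridine ring, which is attached through the ring carbon opposite its nitrogen. C4 bears one hydrogen and completes the ring between C1 and C7. The ring's one carbon-carbon double bond joins C4 and C1, so the pyridine ring stands on an alkene carbon, and the chlorine stands on the saturated carbon between C1 and the carbonyl carbon.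

In the reaction the ring opens: C7-C5 breaks, C7-C4 rises to a double bond, C1-C5 rises to a double bond, and C4-C1 drops to a single bond. No bond forms between atoms that were apart in the reactant. The bonds to chlorine, to hydrogen and to the pyridine ring stay as drawn.

The product, `O=[C:7]=[CH:4]/[C:1](c1ccncc1)=[CH:5]\Cl`, is an open chain. C7 keeps its oxygen and is the central carbon of a ketene. C4 keeps its hydrogen and links the ketene to C1. C1 keeps the pyridine ring and is now one end of an alkene. C5 keeps the chlorine and its hydrogen and is the other end of that alkene. C5 is no longer a stereogenic centre, and the stereochemistry of the product lies in the alkene: as drawn, the chlorine and C4 stand on the same side of it, and the chlorine and the pyridine ring on opposite sides.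

This reaction's class has a card, which rests on 59 reactions of our own computing; each is, as drawn, an electrocyclic ring opening of a cyclobutenone to a vinylketene, and has a path that joins its two ends; all of them are computed here along the path that forms the new stereogenic double bond in the (E) form, and have an aryl or hetaryl group as their varied group. A barrier counts from the minimum at the reactant end of the path; all energies are electronic, at ωB97M-V/def2-TZVP//B3LYP-D3(BJ)/def2-SVP in the gas phase. The card's barriers have a median of 29.2 kcal/mol; eight of ten lie between 24.1 kcal/mol and 37.2 kcal/mol. As an estimate for a member left out, the median of the others has a mean absolute error of 4.5 kcal/mol; for 20% of the members it lies within two kcal/mol. The card's estimate for this reaction, made without it, comes to 29.1 kcal/mol. Calculated, the barrier is 34.5 kcal/mol. That lies inside the span of the card's middle eight tenths. The estimate is 5.4 kcal/mol too low; this miss is larger than the card's mean error, 4.5 kcal/mol. At the saddle point, C7-C5 measures 2.11 Å to 2.17 Å in eight of ten of the card's reactions, 2.13 Å by the card's estimate and 2.15 Å in the calculation. As judged by how far its bonds have changed, the saddle point is late.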